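In `C/[N+:1]([CH2-:4])=[CH:7]\C#N` the nitrogen N1 carries a methyl group and a formal positive charge; on one side it is bonded to the methylene end C4, which bears the formal negative charge, and on the other it is drawn with a double bond to C7, the carbon that holds the cyano group. In `CO/[CH:2]=[CH:6]/C` the double bond C6-C2 lies between C2, which bears the methoxy group, and C6, which bears a methyl group. The product `CO[C@H:2]1[CH2:4][N:1](C)[C@H:7](C#N)[C@@H:6]1C` is a five-membered ring made of N1, C4, C2, C6 and C7. Reading from one side to the other, C7-C6 forms and C4-C2 forms, so the carbon with the cyano group ends up next to the carbon with the methyl group, and the methylene end next to the carbon with the methoxy group. C6-C2 drops to a single bond, and so does N1-C7. Three stereocentres, C2, C6 and C7, are set in this one step, and the transition state found for it has the endo shape. Endo and exo go by the alkene's methyl group here, and not by its ether group.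

The saddle point and the minima on both sides were optimised at B3LYP-D3(BJ)/def2-SVP in the gas phase; every other level enters as a single point on those geometries. How high is the barrier at the geometry's own level, and what does each of the other levels make of it? One convention comes before any energy: barriers are counted from the separated molecules; unless something else is named they are given in electronic energy, in the gas phase, at B3LYP-D3(BJ)/def2-SVP.

For the approach of the two molecules the calculation finds a 3.5 kcal/mol barrier in electronic energy above the separated molecules at B3LYP-D3(BJ)/def2-SVP in the gas phase. With the other basis set under the same name of functional, the computed value is a 3.0 kcal/mol barrier in electronic energy above the separated molecules at B3LYP-D3(BJ)/6-31G(d)//B3LYP-D3(BJ)/def2-SVP in the gas phase. The third level in the set yields a 6.4 kcal/mol barrier in electronic energy above the separated molecules at ωB97X-D/6-311+G(d,p)//B3LYP-D3(BJ)/def2-SVP in the gas phase.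

What of the energy between the two sides of the step? At the geometry's own level the ring closure comes with a reaction energy of -54.1 kcal/mol in electronic energy between the separate, relaxed molecules of the two sides at B3LYP-D3(BJ)/def2-SVP in the gas phase. The second level assigns it a reaction energy of -56.6 kcal/mol in electronic energy between the separate, relaxed molecules of the two sides at B3LYP-D3(BJ)/6-31G(d)//B3LYP-D3(BJ)/def2-SVP in the gas phase. The third has a reaction energy of -62.3 kcal/mol in electronic energy between the separate, relaxed molecules of the two sides at ωB97X-D/6-311+G(d,p)//B3LYP-D3(BJ)/def2-SVP in the gas phase.

The shifts of the barrier are taken in the same order of levels. Set against B3LYP-D3(BJ)/def2-SVP, B3LYP-D3(BJ)/6-31G(d)//B3LYP-D3(BJ)/def2-SVP moves the barrier, counted from the separated molecules, by 0.5 kcal/mol, which counts as about the same, both in electronic energy in the gas phase. Set against B3LYP-D3(BJ)/def2-SVP, ωB97X-D/6-311+G(d,p)//B3LYP-D3(BJ)/def2-SVP raises the barrier, counted from the separated molecules, by 2.9 kcal/mol, both in electronic energy in the gas phase.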